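`Fc1ccc(/[CH:4]=[S+:1]/[O-:3])cc1.FC(F)(F)[C:9]#[CH:6]>>Fc1ccc([C@@H:4]2[S:1][O:3][CH:6]=[C:9]2C(F)(F)F)cc1`

`CC(C)/[CH:4]=[S+:1]/[O-:3].FC(F)(F)[C:9]#[CH:6]>>CC(C)[C@H:4]1[S:1][O:3][CH:6]=[C:9]1C(F)(F)F`

As drawn, from left to right, either reaction is a 1,3-dipolar cycloaddition of a sulfine (a thiocarbonyl oxide) to an alkyne.

The 4-fluorophenyl member and the isopropyl member have the same alkyne, the same three-atom sulfine unit and the same labels on the reacting atoms. In each sulfine, C4 is doubly bonded to S1, S1 carries a formal positive charge, and O3, bonded to S1, carries a formal negative charge. The alkyne is terminal: C6 bears a hydrogen, C9 bears the trifluoromethyl group, and the two carbons are joined by the triple bond C9-C6. Two bonds form in both reactions, C4-C9 and O3-C6, and none breaks as drawn. C4-S1 drops to a single bond, and C9-C6 is a double bond in the product. The one group that is changed sits on C4, an atom that gains a bond. In the 4-fluorophenyl member it is a benzene ring attached through one ring carbon, with fluorine on the carbon opposite that attachment; in the isopropyl member it is a carbon bearing one hydrogen and two methyl groups. Each product is a neutral five-membered ring running C4, S1, O3, C6, C9, with sulfur and oxygen bonded to each other. In that ring, C4 holds the changed group and a hydrogen, C9 holds the trifluoromethyl group, and C6 holds a hydrogen.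

Either member's barrier starts from the separated molecules; no structure is optimised anew for either level: the geometries are those of B3LYP-D3(BJ)/def2-SVP; the numbers compared are electronic energies in the gas phase; at 1.0 kcal/mol or less a gap counts as too close to call. At M06-2X/def2-TZVP the calculation gives 15.2 kcal/mol for the 4-fluorophenyl member and 16.5 kcal/mol for the isopropyl member; the gap is 1.3 kcal/mol, and the lower barrier is the 4-fluorophenyl member's. At ωB97M-V/def2-TZVP, the 4-fluorophenyl member has a barrier of 14.2 kcal/mol and the isopropyl member one of 16.2 kcal/mol: the 4-fluorophenyl member has the lower one, by 2.0 kcal/mol. From M06-2X/def2-TZVP to ωB97M-V/def2-TZVP the 4-fluorophenyl member's barrier moves by -1.0 kcal/mol and the isopropyl member's by -0.3 kcal/mol; taken as the isopropyl member's barrier less the 4-fluorophenyl member's, the gap is +1.3 kcal/mol at M06-2X/def2-TZVP and +2.0 kcal/mol at ωB97M-V/def2-TZVP, a move of 0.7 kcal/mol. Over 566 counted pairs, made of 461 reactions of this class, 0.6 kcal/mol is the median size of a barrier's move and 0.2 kcal/mol that of a gap's; eight of ten gaps move by 0.5 kcal/mol or less; the order that is called at M06-2X/def2-TZVP, in 259 pairs, stands at ωB97M-V/def2-TZVP in 251, is turned round in none and is too close to call in 8; this pair is among those counted. Turning to a further pair of the class, the estimate of the gap at ωB97M-V/def2-TZVP is the gap at M06-2X/def2-TZVP, to within 0.5 kcal/mol in eight cases of ten; the barriers themselves move at least twice as far: 0.6 kcal/mol in the median against 0.2 kcal/mol; what is counted is how the change of level carries through a pair, not the error of either level. This pair's own move of the gap, 0.7 kcal/mol, lies beyond the 0.5 kcal/mol of eight in ten; the 4-fluorophenyl member has the lower barrier at M06-2X/def2-TZVP and at ωB97M-V/def2-TZVP alike: the order holds.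

How often such an estimate holds was counted on some computed cases of the class; for further cases it may hold less often.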